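Exam question: for the step `O=[c:9]1[o:2][c:4](-c2ccc(C(F)F)s2)[n:5][s:3]1>>O=[C:9]=[O:2].FC(F)c1ccc([C:4]#[N+:5][S-:3])s1`, which bonds change along the path, in what sequence, and how high is the barrier?

Answer: two bonds have to break, C4-O2 and S3-C9, and no bond is drawn as forming. The reactant `O=[c:9]1[o:2][c:4](-c2ccc(C(F)F)s2)[n:5][s:3]1` holds a five-membered ring. Going round it, C9 is joined to O2, O2 to C4, C4 to N5, N5 to S3, and S3 back to C9. C9 carries the carbonyl oxygen outside the ring, and C4 carries a thiophene ring with a difluoromethyl group on it. Cutting C4-O2 and S3-C9 takes C9, O2 and the carbonyl oxygen out of the ring as `O=[C:9]=[O:2]`, in which C9-O2 rises to a double bond. The atoms C4, N5 and S3 stay joined as a chain in `FC(F)c1ccc([C:4]#[N+:5][S-:3])s1`. In that chain C4-N5 is drawn as a triple bond, with a formal positive charge on N5 and a formal negative charge on S3. The nitrogen-sulfur bond is drawn on both sides, and the thiophene ring with its difluoromethyl group comes through unchanged. The step drawn here, read from left to right, is a loss of carbon dioxide from a 1,3,4-oxathiazol-2-one to a nitrile sulfide.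

The two bonds to watch along the path are C4-O2 and S3-C9, read from the reactant end. For the energies, the level is B3LYP-D3(BJ)/def2-SVP in the gas phase and the energies are given in electronic energy, unless something else is named; a barrier is counted from the minimum at the reactant end of the path. For the bonds, bond orders are Wiberg bond orders in the IAO basis and charges are IAO charges.

Where on the path does the transition state lie? The transition state comes at 50% of the stretch of the path in which the bonds change. What do C4-O2 and S3-C9 look like at that point? At 50% of the stretch of the path in which the bonds change the electronic energy at B3LYP-D3(BJ)/def2-SVP in the gas phase is 34.6 kcal/mol above the minimum at the reactant end of the path, with C4-O2 at 2.03 Å (bond order 0.28), S3-C9 at 2.22 Å (0.51).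

How high is the barrier? The calculation finds a barrier of 34.6 kcal/mol in electronic energy above the minimum at the reactant end of the path at B3LYP-D3(BJ)/def2-SVP in the gas phase. Beside it stands a barrier of 43.1 kcal/mol in electronic energy above the minimum at the reactant end of the path at ωB97M-V/def2-TZVP//B3LYP-D3(BJ)/def2-SVP in the gas phase.

Do C4-O2 and S3-C9 change together or one after the other? Along the path S3-C9 lags behind C4-O2. C4-O2 reaches half of its change at 34% of the stretch of the path in which the bonds change, and S3-C9 reaches half of its change at 49% of that stretch. Along the path the bonds change in one stage.

How far have C4-O2 and S3-C9 come at the transition state? The two breaking bonds have made 62% of their change in bond order at the transition state, on average: by that measure (under 40% early, over 60% late) it is late; where it lies on the way, in per cent of the stretch, is another measure.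

Then look again at C4-O2 and S3-C9: at 98% of the stretch of the path in which the bonds change the electronic energy at B3LYP-D3(BJ)/def2-SVP in the gas phase is 19.9 kcal/mol above the minimum at the reactant end of the path, with C4-O2 at 2.45 Å (bond order 0.02), S3-C9 at 2.70 Å (0.10). At 98% of that stretch the path is not yet at its end: the energy there lies 12.0 kcal/mol above the minimum at the product end of the path. The calculation gives a 7.9 kcal/mol reaction energy in electronic energy between the minima at the two ends of the path at B3LYP-D3(BJ)/def2-SVP in the gas phase. With the geometries unchanged, a better level, ωB97M-V/def2-TZVP, gives this step a reaction energy of +18.3 kcal/mol.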